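`[BH3-:1][NH3+:5].CC(C)(F)[CH:3]=[O:2]`

Four bonds have to change in this step: H5-O2 and H1-C3 form, while H5-N5 and B1-H1 break. The reaction as drawn is `[BH3-:1][NH3+:5].CC(C)(F)[CH:3]=[O:2]>>[BH2:1][NH2:5].CC(C)(F)[CH2:3][OH:2]`. The step drawn here, read from left to right, is a transfer of two hydrogens from an amine borane to a carbonyl group. On the left stand `[BH3-:1][NH3+:5]`, with B1 bonded to N5, and `CC(C)(F)[CH:3]=[O:2]`, whose C3 carries O2 as a carbonyl oxygen. C3 is also joined to a carbon that bears fluorine and two methyl groups. H1 moves from B1 to C3, and H5 moves from N5 to O2. Both hydrogens therefore arrive on the carbonyl group, and C3-O2 drops to a single bond. On the right stand `[BH2:1][NH2:5]` and `CC(C)(F)[CH2:3][OH:2]`, the second an alcohol with the former H1 on C3 and the former H5 on O2. B1 and N5 remain bonded to each other on both sides as drawn, and their formal charges on the left, negative on B1 and positive on N5, are absent on the right. What remains open is how the path carries these atoms across.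

The charges are IAO charges and the bond orders are of Wiberg's kind, in the IAO basis. Energies are given in electronic energy at B3LYP-D3(BJ)/def2-SVP in the gas phase, unless something else is named, and a barrier is counted from the complex of the two partners. Along the path the atoms to look at are H5 and H1. At 2% of the stretch of the path in which the bonds change the electronic energy at B3LYP-D3(BJ)/def2-SVP in the gas phase is 3.8 kcal/mol above the complex of the two partners, with H5-O2 at 1.74 Å (bond order 0.08), H1-C3 at 2.00 Å (0.08), H5-N5 at 1.04 Å (0.81), B1-H1 at 1.23 Å (0.88).

Where does the transition state lie? The transition state lies at 40% of the stretch of the path in which the bonds change. How high does it stand? The climb comes out as a barrier of 7.3 kcal/mol in electronic energy above the complex of the two partners at B3LYP-D3(BJ)/def2-SVP in the gas phase. Beside it stands a barrier of 10.9 kcal/mol in electronic energy above the complex of the two partners at ωB97M-V/def2-TZVP//B3LYP-D3(BJ)/def2-SVP in the gas phase. How far have the four bonds come at the transition state? The four forming and breaking bonds have made 33% of their change in bond order at the transition state, on average: by that measure (under 40% early, over 60% late) it is early; where it lies on the way, in per cent of the stretch, is another measure. How do the bonds at H1 stand against those at H5 at that point? At the transition state, H1-C3 is further along than H5-O2, and at the transition state, H5-N5 is less advanced than B1-H1. B1-H1 and H1-C3 are about equally far along at the transition state, and at the transition state, H5-O2 and H5-N5 are about equally far along.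

Do H5-O2 and H5-N5, the two bonds at H5, change together or one after the other? Along the path H5-O2 and H5-N5 change together. Along the path the bonds change in one stage. For the two bonds at H1, B1-H1 is half changed at 43% of the stretch of the path in which the bonds change, and H1-C3 is half changed at 44% of that stretch.

Next, the view returns to O2 and C3, the atoms receiving H5 and H1. At 96% of the stretch of the path in which the bonds change the electronic energy at B3LYP-D3(BJ)/def2-SVP in the gas phase is 14.4 kcal/mol below the complex of the two partners, with H5-O2 at 0.97 Å (bond order 0.79), H1-C3 at 1.11 Å (0.88), H5-N5 at 1.87 Å (0.08), B1-H1 at 1.94 Å (0.06). The point at 96% of that stretch is not the path's end: its energy stands 4.6 kcal/mol above the minimum at the product end of the path. The step has a -19.0 kcal/mol reaction energy in electronic energy between the minima at the two ends of the path at B3LYP-D3(BJ)/def2-SVP in the gas phase.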